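Student: How close can one come to this transition state by looking at the structures alone, and how far off was the attempt that was made?

Tutor: Start with what the forecaster could see, and what it could not. It had the two drawn structures, `C[O:1][C@H:2](C)[C@@:9](C)(N)[CH:4](C)C` on one side and `C[O:1][C@@:9](C)(N)[C@H:2](C)[CH:4](C)C` on the other, the four bonds that change, and the method that was going to be used. It had no energy, no length, no charge. From the drawing anyone can read the following. The methoxy oxygen O1 sits on C2, and the isopropyl carbon C4 sits on C9, the carbon that also bears the amino group. C2 and C9 are bonded to each other and stay so. In the product the two groups have swapped places: C2-O1 breaks, C9-O1 forms, C9-C4 breaks and C2-C4 forms. The reacting atoms O1, C2, C9 and C4 make up a ring of four atoms at the transition state.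

From this the forecaster reasoned that two strong single bonds would have to be loosened at once, with only weak partial bonding expected in return. It thought that the amino group on C9 and the lone pairs on O1 could ease the passage somewhat, and it expected this help to count for little against the cost of the four-centre arrangement. The forecaster inferred its barrier from that weighing. On the position, the forecaster argued that the two groups exchange symmetrically and that the two ends should differ only slightly in energy, so that the transition state should lie in the middle of the path. For the oxygen, the forecaster pictured a bridge over both carbons at stretched distances. It expected the amino group on C9 to draw the oxygen in, so that C2-O1 should be the somewhat longer of the two contacts.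

Now to the computed structure, beginning with the oxygen. The bond it gives up starts as C2-O1 at 1.43 Å at the reactant end of the path, and the saddle point has C2-O1 at 2.06 Å at the transition state. The forecast of 2.10 Å for C2-O1 came out 0.04 Å too long, which counts as a hit. The other side of the bridge leads to C9. There the optimised saddle point has C9-O1 at 2.43 Å. On that distance, the forecast of 2.00 Å for C9-O1 came out 0.43 Å too short. The guess that C2-O1 would be the longer of the two contacts did not hold: it is the shorter.

How far have the four bonds come? A word on the quantities: the charges are IAO charges and the bond orders are of Wiberg's kind, in the IAO basis, at B3LYP-D3(BJ)/def2-SVP. For the two bonds of the oxygen, C2-O1 has made 73% of its change in bond order at the transition state, while C9-O1 has made 6% of its change in bond order. For the two bonds of the isopropyl carbon, C9-C4 has made 76% of its change in bond order, and C2-C4 has made 38% of its change in bond order. Over the whole set, the four forming and breaking bonds have made 48% of their change in bond order on average. As to where that places the saddle point, the blind forecast that the transition state would be central holds: the transition state is central.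

What remains is the height. The convention comes first: barriers are counted from the minimum at the reactant end of the path; unless something else is named they are given in electronic energy, in the gas phase, at ωB97M-V/def2-TZVP//B3LYP-D3(BJ)/def2-SVP. The two ends of the path are separated by a reaction energy of -0.3 kcal/mol in electronic energy between the minima at the two ends of the path at ωB97M-V/def2-TZVP//B3LYP-D3(BJ)/def2-SVP in the gas phase. The climb to the saddle point comes out as a barrier of 89.7 kcal/mol in electronic energy above the minimum at the reactant end of the path at ωB97M-V/def2-TZVP//B3LYP-D3(BJ)/def2-SVP in the gas phase. The blind forecast of 60.0 kcal/mol for the barrier in electronic energy above the minimum at the reactant end of the path at ωB97M-V/def2-TZVP//B3LYP-D3(BJ)/def2-SVP in the gas phase came out 29.7 kcal/mol too low.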